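Start with the groups on and next to the reacting atoms, as the reaction is drawn: `C[C:2]1(C)[C:7](=O)[O:5][C@H:1]1c1ccccc1Cl>>C[C:2](C)=[C:7]=O.Clc1ccccc1[CH:1]=[O:5]`. The step drawn here, read from left to right, is a [2+2] cycloreversion of a beta-lactone to a ketene and a carbonyl compound. What do you see on the left? The lactone is a four-membered ring of C1, C2, C7 and O5. C2 carries two methyl groups and no hydrogen, and its ring neighbours are C1 and C7. C7 is the carbonyl carbon of the ester: it bears a doubly bonded oxygen outside the ring and is joined to the ring oxygen O5. O5 links C7 to C1. C1 carries one hydrogen and a benzene ring, and that benzene ring has a chlorine on the carbon next to the one bonded to C1. C1 is also the one stereocentre of the molecule, drawn with a defined configuration. Where are the changes? Read the two sides of the arrow against each other. C2-C1 breaks, and O5-C7 breaks: these are two opposite sides of the ring. The two remaining ring bonds survive: C2-C7 rises to a double bond, and C1-O5 rises to a double bond. And what do you get on the right? One molecule has become two. The ketene `C[C:2](C)=[C:7]=O` has its new double bond at C2, which bears the two methyl groups. The aldehyde `[O:5]=[CH:1]c1ccccc1Cl` has its new double bond at C1, which bears the hydrogen and the chlorinated benzene ring and is no longer a stereocentre. Gas phase, electronic energies, barriers from the reactant at its lowest located minimum; the geometries come from B3LYP-D3(BJ)/def2-SVP. From M06-2X/def2-TZVP to ωB97M-V/def2-TZVP this step's barrier goes from 58.5 kcal/mol to 59.9 kcal/mol: by +1.4 kcal/mol. Eight of ten of the 161 steps of its class computed alike show a move between +0.1 kcal/mol and +1.6 kcal/mol, with a median of +0.7 kcal/mol: this step lies inside that span. In eight of ten or more of these steps the class's median, added to the barrier at M06-2X/def2-TZVP, gave the barrier at ωB97M-V/def2-TZVP to within 0.9 kcal/mol: on a next step of the class computed alike allow for that much. Held against this step: the sum, 59.2 kcal/mol, lies 0.7 kcal/mol from the barrier at ωB97M-V/def2-TZVP, 59.9 kcal/mol: inside the allowance.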